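In `C[C@@H:3]([OH:8])[CH2:5][CH:4]=[O:9]>>C[CH:3]=[O:8].[OH:9][CH:4]=[CH2:5]`, one bond has to be made, O9-H8, and two have to be broken, O8-H8 and C3-C5. In this step a hydrogen-oxygen bond forms, a carbon-carbon bond breaks, a hydrogen-oxygen bond breaks, a carbon-carbon single bond becomes a double bond, a carbon-oxygen single bond becomes a double bond and a carbon-oxygen double bond becomes a single bond; the steps of its class, steps that start from one molecule, taken from two public data sets and computed anew, all share this pattern of bonds between the same elements. In the steps of one class the same bonds change and the same ones share an atom; the members have at most 10 non-hydrogen atoms. The single reactant `C[C@@H:3]([OH:8])[CH2:5][CH:4]=[O:9]` is a beta-hydroxy aldehyde with a chain of four carbons. C3 is a stereocentre; it carries a methyl group, one hydrogen, C5 and the hydroxyl oxygen O8, and O8 carries H8. C5 is a methylene group that links C3 to the aldehyde carbon C4, and C4 carries one hydrogen and the carbonyl oxygen O9. At the saddle point the reacting atoms H8, O8, C3, C5, C4 and O9 form a ring of six atoms. Beside the bonds already named, C3-O8 rises to a double bond, C5-C4 rises to a double bond, and C4-O9 drops to a single bond. Two molecules result from the one. In `C[CH:3]=[O:8]`, acetaldehyde, C3 is no longer a stereocentre and now bears a carbonyl oxygen. In `[CH2:5]=[CH:4][OH:9]`, vinyl alcohol, C4 now bears a hydroxyl group and C5 is a methylene end. B3LYP-D3(BJ)/def2-SVP, gas phase, for energies, geometries and harmonic frequencies alike; in this class one molecule passes through the saddle point, and both barriers count from the minimum at the reactant end of the path. Vibrations keep half a quantum each even at absolute zero: the zero-point energy; its change on the way to the saddle point goes into the barrier. The electronic barrier of this step, 32.6 kcal/mol, becomes 28.8 kcal/mol with zero-point energy: the correction amounts to -3.8 kcal/mol. Over 31 counted steps of the class: a median correction of -3.7 kcal/mol, -4.4 kcal/mol to -2.2 kcal/mol for four in five; this step's correction lies inside that range. With 3.7 kcal/mol taken off, the electronic barrier met the barrier with zero-point energy within 1.5 kcal/mol in at least four of five counted steps; the same serves for a further step of the class. The rule's answer for this step is 28.9 kcal/mol, the calculated barrier 28.8 kcal/mol; they part by 0.1 kcal/mol: inside the margin.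

How often such an estimate holds was counted on some computed cases of the class; for further cases it may hold less often.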